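The forecaster thought at once of a cycloaddition in which a four-carbon chain closes onto a two-carbon unit. The structures allow that much to be read directly. In `CO[C:5]([CH:9]=[CH2:6])=[CH2:4].N#C/[CH:3]=[CH:8]/C#N>>CO[C:5]1=[CH:9][CH2:6][C@@H:3](C#N)[C@H:8](C#N)[CH2:4]1` the chain C4, C5, C9, C6 carries a methoxy group on the inner carbon C5, and the pair C3 and C8 carries one cyano group on each carbon, placed trans across the double bond. Two bonds form, C6-C3 and C4-C8, and the product is a six-membered ring that keeps the methoxy group on C5 and the two cyano groups on neighbouring ring carbons. For what comes next the two molecules need names: partner A is `[CH2:6]=[CH:9][C:5](=[CH2:4])OC`, which bears C4, C5, C6 and C9, and partner B is `N#C/[CH:3]=[CH:8]/C#N`, which bears C3 and C8.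

The forecaster reasoned that the methoxy group would push electron density into the chain, and that C4 would feel this most strongly. It thought that the two cyano groups should leave the other molecule short of electrons, so that the frontier orbitals of the two would lie close in energy. The barrier was expected to lie well under that of the unsubstituted parent reaction. The forecaster argued that the two-carbon unit bears the same group at either end, so that any unevenness between the new bonds should come from the methoxy-bearing chain alone. It expected the contact at C4 to be the tighter of the two at the saddle point and the contact at C6 the wider one. The unevenness should stay limited, in the forecaster's view. The forecaster assumed that cycloadditions of this sort pass through a saddle point near the middle of the path, and it expected a central transition state here.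

The geometry of the optimised saddle point comes before any energy. There the reacting atoms form a ring of six atoms, and the structure has a single imaginary frequency of 430i cm-1. One of the two contacts appears with C6-C3 measuring 2.39 Å at the transition state. On this distance, the forecast of 2.40 Å for C6-C3 came out 0.01 Å too long, which counts as a hit. The other contact, at the methylene carbon next to C5, is found with C4-C8 measuring 2.17 Å. The forecast of 2.15 Å for C4-C8 came out 0.02 Å too short, which counts as a hit. The comparison of the two within the computed structure is that C4-C8 at the transition state, 2.17 Å, is shorter than C6-C3, 2.39 Å.

The orbital energies of the separate molecules bear on the question of the frontier gap. The calculation yields a gap of 3.0 eV from the HOMO of partner A to the LUMO of partner B at B3LYP-D3(BJ)/def2-SVP, and the gap from the HOMO of partner B to the LUMO of partner A at B3LYP-D3(BJ)/def2-SVP, 7.7 eV, is larger than the gap from the HOMO of partner A to the LUMO of partner B at B3LYP-D3(BJ)/def2-SVP, 3.0 eV. A word on conventions is needed at this point: the charges are IAO charges and the bond orders are of Wiberg's kind, in the IAO basis, at B3LYP-D3(BJ)/def2-SVP. At the saddle point partner A has given up 0.24 e of charge at the transition state.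

The height of the saddle point is the next question, and here energies are given in electronic energy at ωB97M-V/def2-TZVP//B3LYP-D3(BJ)/def2-SVP in the gas phase, unless something else is named, and a barrier is counted from the separated molecules. At the level of the geometry, the 23.0 kcal/mol of electronic energy to distort partner A, the 11.2 kcal/mol of electronic energy to distort partner B and the electronic interaction energy of -24.0 kcal/mol between them add up to the barrier of 10.2 kcal/mol in electronic energy above the separated molecules at B3LYP-D3(BJ)/def2-SVP in the gas phase. The product side is reached with a reaction energy in electronic energy between the separate, relaxed molecules of the two sides at ωB97M-V/def2-TZVP//B3LYP-D3(BJ)/def2-SVP in the gas phase that comes to -49.8 kcal/mol. The refined single-point energies lead to a barrier in electronic energy above the separated molecules at ωB97M-V/def2-TZVP//B3LYP-D3(BJ)/def2-SVP in the gas phase that comes to 16.8 kcal/mol. Set against this figure, the blind forecast of 15.0 kcal/mol for the barrier in electronic energy above the separated molecules at ωB97M-V/def2-TZVP//B3LYP-D3(BJ)/def2-SVP in the gas phase came out 1.8 kcal/mol too low, which counts as a hit.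

What remains is where along the path the saddle point stands, which the bond orders address. In the computed structure C6-C3 has made 29% of its change in bond order at the transition state, and C4-C8 has made 42% of its change in bond order. On average the two forming bonds stand at 35% of their change in bond order. The same analysis returns a synchronicity of 0.81 at the transition state, and along the path the bonds change in one stage. Regarding the position of the saddle point, the blind forecast that the transition state would be central does not hold: the saddle point is early.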